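Notes on the chlorinated diene plus the amide alkene. All four paths start from the same two molecules, `Cl[C:7]1=[CH:2]C[CH:5]=[CH:6]1` and `NC(=O)[CH:8]=[CH2:9]`, and they involve the same six reacting carbons. In the five-membered ring, C7 carries the chlorine and shares a double bond with C2, while C5 and C6 share the other double bond. One methylene carbon joins C2 to C5, and these two carbons are the ends of the diene. On the alkene, C8 carries the amide group and C9 is the methylene end.

The bookkeeping looks alike on every path. Two new carbon-carbon bonds form, C7-C6 rises to a double bond, and C2-C7, C6-C5 and C8-C9 each drop to a single bond. In each transition state the reacting atoms form a ring of six atoms, and the amide carbonyl group is s-cis to the reacting C8-C9 double bond.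

Now the fork. The para pairing forms C2-C9 and C5-C8, as in `Cl[C:7]1=[CH:2]C[CH:5]=[CH:6]1.NC(=O)[CH:8]=[CH2:9]>>NC(=O)[C@@H:8]1[C@H:5]2C[C@H:2]([C:7](Cl)=[CH:6]2)[CH2:9]1`. The meta pairing forms C2-C8 and C5-C9, as in `Cl[C:7]1=[CH:2]C[CH:5]=[CH:6]1.NC(=O)[CH:8]=[CH2:9]>>NC(=O)[C@@H:8]1[C@H:2]2C[C@H:5]([CH:6]=[C:7]2Cl)[CH2:9]1`. Each pairing then goes by two names, endo and exo, and that makes four bridged products. How far has each new bond come at its transition state? How high is each barrier? Do the four paths separate at all?

Conventions before going on: energies are given in electronic energy at ωB97M-V/def2-TZVP//B3LYP-D3(BJ)/def2-SVP in the gas phase, unless something else is named, and a barrier is counted from the separated molecules. Also, charges are IAO charges and bond orders are Wiberg bond orders in the IAO basis, at B3LYP-D3(BJ)/def2-SVP.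

Start with endo para, where C2 meets C9 and C5 meets C8. C2-C9 has covered 45% of the way to its product bond order at the transition state of the endo para path, and C5-C8 has covered 29% of the way to its product bond order. The alkene carbons carry -0.24 e on C9 and -0.23 e on C8. The climb comes out as a 12.8 kcal/mol barrier in electronic energy above the separated molecules at ωB97M-V/def2-TZVP//B3LYP-D3(BJ)/def2-SVP in the gas phase on the endo para path. The product `NC(=O)[C@H]1C[C@@H]2C[C@H]1C=C2Cl` comes with a reaction energy of -30.8 kcal/mol in electronic energy between the separate, relaxed molecules of the two sides at ωB97M-V/def2-TZVP//B3LYP-D3(BJ)/def2-SVP in the gas phase on the endo para path.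

Endo meta swaps the alkene ends: C2 meets C8 and C5 meets C9. C2-C8 has covered 31% of the way to its product bond order at the transition state of the endo meta path, and C5-C9 has covered 45% of the way to its product bond order. The optimised structure has -0.21 e on C8 and -0.26 e on C9. This path shows a 13.7 kcal/mol barrier in electronic energy above the separated molecules at ωB97M-V/def2-TZVP//B3LYP-D3(BJ)/def2-SVP in the gas phase on the endo meta path. Its product `NC(=O)[C@H]1C[C@H]2C=C(Cl)[C@@H]1C2` comes with a reaction energy of -31.0 kcal/mol in electronic energy between the separate, relaxed molecules of the two sides at ωB97M-V/def2-TZVP//B3LYP-D3(BJ)/def2-SVP in the gas phase on the endo meta path.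

Exo para forms the bonds of endo para under the other name. C2-C9 has covered 46% of the way to its product bond order at the transition state of the exo para path, and C5-C8 has covered 30% of the way to its product bond order. The alkene carbons carry -0.25 e on C9 and -0.22 e on C8. The computed climb is a 12.0 kcal/mol barrier in electronic energy above the separated molecules at ωB97M-V/def2-TZVP//B3LYP-D3(BJ)/def2-SVP in the gas phase on the exo para path. The product `NC(=O)[C@H]1C[C@H]2C[C@@H]1C=C2Cl` comes with a reaction energy of -32.0 kcal/mol in electronic energy between the separate, relaxed molecules of the two sides at ωB97M-V/def2-TZVP//B3LYP-D3(BJ)/def2-SVP in the gas phase on the exo para path.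

Exo meta forms the bonds of endo meta under the other name. C2-C8 has covered 33% of the way to its product bond order at the transition state of the exo meta path, and C5-C9 has covered 44% of the way to its product bond order. Here the alkene carbons carry -0.21 e on C8 and -0.26 e on C9. The climb comes to a 12.5 kcal/mol barrier in electronic energy above the separated molecules at ωB97M-V/def2-TZVP//B3LYP-D3(BJ)/def2-SVP in the gas phase on the exo meta path. The product `NC(=O)[C@H]1C[C@@H]2C=C(Cl)[C@H]1C2` comes with a reaction energy of -32.1 kcal/mol in electronic energy between the separate, relaxed molecules of the two sides at ωB97M-V/def2-TZVP//B3LYP-D3(BJ)/def2-SVP in the gas phase on the exo meta path.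

Now the two exo paths side by side. The barrier in electronic energy above the separated molecules at ωB97M-V/def2-TZVP//B3LYP-D3(BJ)/def2-SVP in the gas phase of the exo para path and that of the exo meta path lie 0.5 kcal/mol apart, which counts as about the same. On the choice between them, the exo para path and the exo meta path lie too close to name a winner.

What about the endo paths? Pairing exo meta with endo para, the barrier in electronic energy above the separated molecules at ωB97M-V/def2-TZVP//B3LYP-D3(BJ)/def2-SVP in the gas phase on the exo meta path, 12.5 kcal/mol, and that on the endo para path, 12.8 kcal/mol, are about the same. Pairing endo para with exo para, the barrier in electronic energy above the separated molecules at ωB97M-V/def2-TZVP//B3LYP-D3(BJ)/def2-SVP in the gas phase on the endo para path, 12.8 kcal/mol, and that on the exo para path, 12.0 kcal/mol, are about the same. Pairing endo meta with exo para, the barrier in electronic energy above the separated molecules at ωB97M-V/def2-TZVP//B3LYP-D3(BJ)/def2-SVP in the gas phase on the endo meta path, 13.7 kcal/mol, is higher than that on the exo para path, 12.0 kcal/mol.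

Back to the bonds. Which of the two new bonds has come further on the para paths? At the transition state of the endo para path, C2-C9 is further along than C5-C8, and C2-C9 is further along than C5-C8 at the transition state of the exo para path.

Where along the path do the four saddle points stand? The transition state is early in all four paths.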